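The forecaster thought of an insertion when it saw the two reactants. Let me lay out the structures myself before I retell more. One reactant is the ester `CC[O:3][C:7](C)=O`. The other is `[O:9]=[NH:5]`. The product is a single molecule, `CC[O:3][NH:5][O:9][C:7](C)=O`. I read the changes off these drawings. N5-O3 forms. C7-O9 forms. C7-O3 breaks. N5-O9 is drawn double in the reactant and drops to a single bond in the product. The four atoms C7, O3, N5 and O9 make a ring of four at the transition state. The hydrogen stays on N5 on both sides.

Now the forecast, step by step. The forecaster reasoned that a four-membered exchange of this kind would be costly. It reasoned that the carbonyl carbon would have to accept a new oxygen while giving up a strong bond to its old one. The forecaster argued that overlap in so small a ring should be poor, and that the conjugation of the alkoxy oxygen with the carbonyl group would be given up during the exchange. The forecaster held that the acetyl group could help somewhat, since its carbonyl oxygen could take up charge. The forecaster judged that the bonds made and broken would be of like strength. On the barrier it expected a high value.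

On geometry, the forecaster reasoned that making and breaking at the carbonyl carbon would have to go hand in hand. It expected both carbon-oxygen contacts to be stretched to much the same length. The forming one should be the slightly shorter of the two, the forecaster thought, since the carbon would already tilt toward its new oxygen. From that the forecaster concluded that the transition state would be central.

I commit to that retelling and turn to the calculation. Geometry comes up next. The saddle point has N5-O3 at 1.79 Å and C7-O9 at 1.85 Å and C7-O3 at 1.88 Å at the transition state. I want bond orders too, and for these one convention applies: by bond order is meant the Wiberg bond order in the IAO basis, by charge the IAO charge, at B3LYP-D3(BJ)/def2-SVP on the data set's geometries. The calculation gives C7-O3 with a bond order of 0.40 at the transition state and C7-O9 with a bond order of 0.39. The other two ring bonds come out as N5-O3 with a bond order of 0.57 and N5-O9 with a bond order of 1.36. On how far the two bonds at carbon have come: C7-O3 has made 63% of its change in bond order, and C7-O9 has made 39% of its change in bond order. The third bond is the new one at nitrogen: N5-O3 has made 56% of its change in bond order. For the ring as a whole, on average the three forming and breaking bonds stand at 53% of their change in bond order. I also look at where the charge sits. The calculation gives C7 with a charge of 0.54 e, flanked by O3 with a charge of -0.37 e and O9 with a charge of -0.37 e.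

Now I need energies. For all of them, the level is B3LYP-D3/TZVP in the gas phase and the energies are given in electronic energy, unless something else is named; a barrier is counted from the separate reactants, each as the data set optimised it on its own. The energies are the RGD1 data set's own, at B3LYP-D3/TZVP; the set assigned the saddle point to this reaction with a trained classifier and reports no path followed from it at a DFT level; bond orders and charges are ours, at B3LYP-D3(BJ)/def2-SVP on the data set's geometries. The calculation gives a 51.5 kcal/mol barrier in electronic energy at B3LYP-D3/TZVP in the gas phase (above the separate reactants, each as the data set optimised it on its own). Between the two sides it gives a reaction energy of 0.7 kcal/mol in electronic energy at B3LYP-D3/TZVP in the gas phase (between the molecules of the two sides, each as the data set optimised it on its own). For the way back it gives a reverse barrier of 50.8 kcal/mol in electronic energy at B3LYP-D3/TZVP in the gas phase (above the product as the data set optimised it on its own).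

Now I go through the verdicts, one item at a time. On the height: the blind forecast of 48.0 kcal/mol for the barrier in electronic energy at B3LYP-D3/TZVP in the gas phase (above the separate reactants, each as the data set optimised it on its own) came out 3.5 kcal/mol too low. On the forming bond at carbon: the blind forecast of 1.88 Å for C7-O9 at the transition state came out 0.03 Å too long, which counts as a hit. On the breaking bond at carbon: the forecast of 1.95 Å for C7-O3 came out 0.07 Å too long, which counts as a hit. On the look of the saddle point: the blind forecast that the transition state would be central holds: the transition state is central.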